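The question is which bonds are gone, which are new and what sits at the reacting atoms in the step `COC(=O)O[C:8]1=[C:7](Cl)[C:3](=[O:9])[C:5](=[O:6])[O:10]1>>COC(=O)O[C:8]([C:7](Cl)=[C:3]=[O:9])=[O:10].[C-:5]#[O+:6]`. The step drawn here, read from left to right, is a loss of carbon monoxide from a furan-2,3-dione to an alpha-oxoketene.

The ring carbon C8 carries the methyl carbonate group through its oxygen, the ring carbon C7 next to it carries chlorine, and C3 and C5 are adjacent carbonyl carbons, with O9 on C3 and O6 on C5. The reactant `COC(=O)O[C:8]1=[C:7](Cl)[C:3](=[O:9])[C:5](=[O:6])[O:10]1` is a five-membered ring with one ring oxygen. That oxygen is O10, bonded to C8 and to C5, and C7 and C8 share the ring's one carbon-carbon double bond.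

On the product side two bonds are gone: O10-C5 breaks and C5-C3 breaks. Both belong to C5, which departs with O6 as carbon monoxide, `[C-:5]#[O+:6]`, drawn with a formal negative charge on C5 and a formal positive charge on O6. C5-O6 rises to a triple bond. No bond joins two atoms that were unbonded in the reactant.

The other product, the alpha-oxoketene `COC(=O)O[C:8](=[O:10])[C:7](Cl)=[C:3]=[O:9]`, is an open chain. O10-C8 rises to a double bond, and C8 is now a carbonyl carbon. C7-C8 drops to a single bond. C3-C7 rises to a double bond, and C3 is the central carbon of the ketene unit, with O9 at its end.

The class is one in which one molecule becomes two; energies, geometries and harmonic frequencies alike come from B3LYP-D3(BJ)/def2-SVP, gas phase; the two reaction energies told here are taken between the separate, relaxed molecules of the two sides, as the product side's energy less the reactant side's; free energies are for ideal gases at 298.15 K, each species at 1 atm. The electronic reaction energy of this step, 13.3 kcal/mol, becomes -1.7 kcal/mol in free energy: the correction amounts to -15.0 kcal/mol. The entropy term alone comes to -12.6 kcal/mol: two molecules move and turn freely where one did, and what was vibration is now free motion; zero-point energy and thermal enthalpy make up the other -2.4 kcal/mol of the correction. Taking every class together, over 8,144 computed steps in which one molecule becomes two, none larger than 24 non-hydrogen atoms, the median of the corrections is -15.1 kcal/mol and four in five fall between -17.1 kcal/mol and -13.3 kcal/mol; for a step whose class is not counted, that gives: electronic reaction energy less 15.1 kcal/mol, margin 2.0 kcal/mol. That margin comes from the steps counted, most of which lose a small molecule, and does not hold for every class: many steps that split a molecule take off about 18 kcal/mol. Narrowed to this class (350 counted steps) the median correction is -15.7 kcal/mol and four in five fall between -16.2 kcal/mol and -14.9 kcal/mol; this step's own correction lies inside that range. The finer rule puts the reaction energy in free energy of a further step of the class at its electronic reaction energy less 15.7 kcal/mol, margin 0.8 kcal/mol, as far as that range reaches from the median; it is the correction's spread that the margin measures: how accurate the reaction energy is at this level is another matter. For this step the coarser estimate is -1.8 kcal/mol, the computed value -1.7 kcal/mol: 0.1 kcal/mol away, inside the coarser rule's margin of 2.0 kcal/mol. With the class known, 13.3 kcal/mol less 15.7 kcal/mol comes to -2.4 kcal/mol, which leaves 0.7 kcal/mol to the computed -1.7 kcal/mol, inside the class's margin of 0.8 kcal/mol; on this step the rule by the count of molecules is the closer of the two.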